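A: `[cH:7]1cc(c[c:2]([O:4]C)[c:5]1-[c:3]1[c:6](cnc([n:1]1)Nc1cc(CN)cc(F)c1)F)F` is case A. Start at the aminomethyl group on the far benzene ring, which also carries a fluorine. Cross that ring to the amine nitrogen, and from there enter a six-membered ring holding two ring nitrogens. In this ring C3 is bonded to C5 of a second benzene ring, and C5-C3 is the moving part. That second ring has a fluorine on the carbon opposite C5.

B: The origin of both geometries and energies is a neural network potential named OrbMol v2.

A: Of the four atoms beside the axis of case A, C7 bears a hydrogen, C2 bears a methoxy group, N1 is bare and C6 bears a fluorine. In the flat form of case A C2 lines up with N1, and C7 with C6.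

B: `C1N(C(=O)c2occc2)CCN(C1)c1c2c(ncn1)[c:14]([c:13](-[c:15]1[c:12](ccc([cH:8]1)Cl)[O:9]C)[c:10](Cl)c2)[F:11]` is case B. Start at the furan ring, go through the carbonyl group to a piperazine ring, and continue from its other nitrogen into a fused pair of six-membered rings. On the carbocyclic ring of that pair, C13 is bonded to C15 of a benzene ring, whose chlorine sits on the carbon bonded to C8. The moving part is C15-C13.

A: Around C15-C13 of case B, C12 bears a methoxy group, C8 bears a hydrogen, C10 bears a chlorine and C14 bears a fluorine. Going through the plane brings C12 of case B past C14 and C8 past C10.

B: `c1cccn2[c:24]([NH:22]Cc3ccc(OC)cc3)[c:21]([n:19]c21)-[c:18]1[c:16]([O:20]C)ccc[cH:17]1` is case C. Start at the methoxy group on the far benzene ring, then follow a methylene group to the nitrogen holding H22. That nitrogen is bonded to C24 of a five-membered ring fused to a six-membered ring. Its neighbour C21 is bonded to C18 of a second benzene ring, and C21-C18 is the moving part.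

A: Of the four atoms beside the axis of case C, N19 is bare, C24 bears a nitrogen substituent, C17 bears a hydrogen and C16 bears a methoxy group. Going through the plane brings C24 of case C past C17 and N19 past C16.

B: Each shows the passage of two joined aromatic rings through one plane.

A: How do the barriers rank?

B: The scale is gas-phase electronic energy, from the starting minimum.

A: We read a climb of 5.2 kcal/mol to the saddle point for case A and a saddle point 11.4 kcal/mol above the start for case C. Alongside these stands a barrier of 26.3 kcal/mol for case B.

B: Each barrier comes from one starting conformer only.

A: Take the geometry of case A first. The angle between the two ring planes of case A reads 0° at the top, against about 55° at the outset and about 55° at the finish. On the edge where C2 of case A faces N1, the closest contact at the top is O4···N1 at 2.59 Å. End minus start of case A comes to 0.0 kcal/mol, and the two count as level.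

B: The barriers rise in the order case A, case C, case B.

A: Now the geometry of case B. At the top the twist about C15-C13 of case B comes to 4°; it is about 70° at the outset and about 65° at the finish. Where C12 of case B passes C14, O9···F11 closes to 2.35 Å at the top. End minus start of case B is 0.1 kcal/mol, too little to call one the lower.

B: These are different molecules, so a gap in barrier need not come from the axis alone.

A: Case C comes last, with H22 on its amine nitrogen and O20 in the methoxy group on C16. The twist of one ring against the other of case C is about 40° at the outset, 1° at the top and about 50° at the finish. At the top, where C24 of case C meets C17, H22···H17 is down to 1.92 Å. H22···O20 of case C moves from 2.1 Å through 5.5 Å at the top to 5.0 Å.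

B: One saddle point was found for each molecule, and others may exist.

A: The step of case C ends 3.1 kcal/mol above its start.

B: The potential approximates ωB97M-V with def2-TZVPD.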